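Begin with what the forecaster could see: the structures and the bonds that change. It could not see a single number of the calculation. What it had to go on, as drawn: `CCC[NH2+:2][C@@](OCC(F)(F)F)(c1noc(-c2cccc(NC(=O)c3cc4ccccc4[nH]3)c2)n1)[O-:5].c1cc[nH:6][c:9](=[O:3])c1>>CCC[NH:2][C@@](OCC(F)(F)F)(c1noc(-c2cccc(NC(=O)c3cc4ccccc4[nH]3)c2)n1)[OH:5].c1cc[n:6][c:9]([OH:3])c1`

The reaction is a proton relay through 2-pyridone that turns a zwitterionic tetrahedral adduct into the neutral one.

Reading the drawing myself: in the substrate, N2 carries a formal plus charge and bears H2, while O5 carries a formal minus charge. Both are attached to one carbon, and that carbon also bears the trifluoroethoxy group and the oxadiazole ring. The pyridone is a six-membered ring with H6 on N6 and O3 double-bonded to C9. As drawn, O5-H6 and H2-O3 form, while N2-H2 and N6-H6 break. O3-C9 drops to a single bond. In the products, O5 bears the former H6, N2 is neutral, O3 bears the former H2, and N6 bears no hydrogen.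

Now the forecast, as I want to remember it. The forecaster reasoned that the separated charges would offer a large driving force. It judged that neutralising them should run strongly downhill. The forecaster concluded that the barrier should arise mainly from the need to move two protons in a coordinated way. For the saddle point, it thought the alkoxide should be the strongest base present, so H6 should sit largely on O5. The forecaster expected O5-H6 to be close to a normal hydroxyl bond. It thought H2 should move in response to charge building on the pyridone. The forecaster pictured N2-H2 as clearly stretched but unbroken, since a pyridonate-like oxygen should pull on it.

Now the calculation. Geometries and energies come from OrbMol v2, a neural network potential.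

The setting, unless another is named: electronic energy, OrbMol v2, the gas phase, with a barrier measured from the minimum at the reactant end of the path; at that end the molecules lie together as one complex.

How high is the climb? The calculation gives a barrier of 5.3 kcal/mol. The blind forecast of 3.0 kcal/mol for the barrier lies 2.3 kcal/mol under the calculated value. Only one starting conformer was followed.

Next, the bonds at the saddle point. Bond orders are Wiberg's, from GFN2-xTB. The two forming bonds carry a bond order of 0.28 for O5-H6 at the transition state and a bond order of 0.50 for H2-O3. The two breaking bonds carry a bond order of 0.37 for N2-H2 and a bond order of 0.60 for N6-H6. On the pyridone ring, the optimised structure has a bond order of 1.30 for O3-C9.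

Lengths now, beginning on the side of the substrate's oxygen. The new bond to O5 measures O5-H6 at 1.00 Å at the product end of the path, and the saddle point has O5-H6 at 1.35 Å at the transition state. The forecast of 1.12 Å for O5-H6 is 0.23 Å shorter than the calculated value. O5-H6 at the transition state, 1.35 Å, is longer than H2-O3, 1.16 Å. The new bond to O3 measures H2-O3 at 1.00 Å at the product end of the path.

The two bonds that break measure N2-H2 at 1.05 Å at the reactant end of the path and N6-H6 at 1.04 Å at the reactant end of the path. N6-H6 at the transition state, 1.15 Å, is shorter than N2-H2, 1.34 Å. As for the bond on N2, the blind forecast of 1.20 Å for N2-H2 at the transition state is 0.14 Å shorter than the calculated value. The potential was trained to reproduce ωB97M-V/def2-TZVPD. To match DFT on steps of this kind, the energy of the saddle point was lowered by three tenths of a kcal/mol.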